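All four paths you will meet today start from the same two molecules: the diene `N#C[C:6]1=[CH:1][CH:5]=[CH:4]C1` and the dienophile `COC[C:7](C)=[S:3]`. What else do they share? In every path the two ends of the diene, C4 and C6, each bond to one end of C7-S3, and the reacting atoms form a ring of six atoms at the transition state. C7-S3 drops to a single bond, C6-C1 and C5-C4 each drop to a single bond, and C1-C5 rises to a double bond.

Now look at the groups. C6 carries the cyano group, C4 carries hydrogen, and a methylene group joins the two. C7 carries a methyl group and a methoxymethyl group.

Where is the fork? Sulfur can go to either end of the diene. In one pairing C6-C7 and C4-S3 form; in the other C4-C7 and C6-S3 form. The path names call C4 the less-substituted end and C6 the more-substituted end. Each pairing also comes in an endo and an exo form, with methoxymethyl as the reference group. That gives you four names: endo sulfur at less-substituted end, endo sulfur at more-substituted end, exo sulfur at less-substituted end and exo sulfur at more-substituted end.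

Two questions stay open. How far has each path come at its transition state? And how high is each barrier?

One word on terms: by bond order is meant the Wiberg bond order in the IAO basis, by charge the IAO charge, at B3LYP-D3(BJ)/def2-SVP. Take the endo form with C6-C7 and C4-S3: the two forming bonds have made 38% of their change in bond order on average at the transition state of the endo sulfur at less-substituted end path, with a synchronicity of 0.91 at the transition state of the endo sulfur at less-substituted end path. Now the endo form with C4-C7 and C6-S3: the two forming bonds have made 37% of their change in bond order on average at the transition state of the endo sulfur at more-substituted end path, with a synchronicity of 0.87 at the transition state of the endo sulfur at more-substituted end path. The two exo forms come next. For sulfur on C4, the two forming bonds have made 39% of their change in bond order on average at the transition state of the exo sulfur at less-substituted end path, with a synchronicity of 0.88 at the transition state of the exo sulfur at less-substituted end path. For sulfur on C6, the two forming bonds have made 38% of their change in bond order on average at the transition state of the exo sulfur at more-substituted end path, with a synchronicity of 0.88 at the transition state of the exo sulfur at more-substituted end path. Where do these saddle points stand on the path? The transition state is early in all four paths.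

Now the energies. The setting, unless another is named: electronic energy, ωB97M-V/def2-TZVP//B3LYP-D3(BJ)/def2-SVP, the gas phase, with a barrier measured from the separated molecules. How high is each barrier? In rising order of the barrier in electronic energy above the separated molecules at ωB97M-V/def2-TZVP//B3LYP-D3(BJ)/def2-SVP in the gas phase: the endo sulfur at less-substituted end path, 8.3 kcal/mol; the endo sulfur at more-substituted end path, 9.6 kcal/mol, and the exo sulfur at less-substituted end path, 9.9 kcal/mol, and the exo sulfur at more-substituted end path, 10.2 kcal/mol, about the same. And the verdict? The endo sulfur at less-substituted end path is favoured over the endo sulfur at more-substituted end path, of the paths computed, and the barrier in electronic energy above the separated molecules at ωB97M-V/def2-TZVP//B3LYP-D3(BJ)/def2-SVP in the gas phase of the endo sulfur at more-substituted end path lies 1.3 kcal/mol above that of the endo sulfur at less-substituted end path.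

What differs at the saddle points themselves? Look at S3. The two endo paths show -0.08 e on S3 at the transition state of the endo sulfur at less-substituted end path and -0.11 e on S3 at the transition state of the endo sulfur at more-substituted end path. The two exo paths show -0.06 e on S3 at the transition state of the exo sulfur at less-substituted end path and -0.10 e on S3 at the transition state of the exo sulfur at more-substituted end path.

Finally, the products. What does each ring closure come to? The adduct `COC[C@@]1(C)S[C@H]2C=C[C@]1(C#N)C2` has a reaction energy on the endo sulfur at less-substituted end path of -27.6 kcal/mol in electronic energy between the separate, relaxed molecules of the two sides at ωB97M-V/def2-TZVP//B3LYP-D3(BJ)/def2-SVP in the gas phase. The adduct `COC[C@]1(C)S[C@]2(C#N)C=C[C@H]1C2` has a reaction energy on the endo sulfur at more-substituted end path of -26.4 kcal/mol in electronic energy between the separate, relaxed molecules of the two sides at ωB97M-V/def2-TZVP//B3LYP-D3(BJ)/def2-SVP in the gas phase. The adduct `COC[C@@]1(C)S[C@@H]2C=C[C@@]1(C#N)C2` shows a reaction energy on the exo sulfur at less-substituted end path of -26.8 kcal/mol in electronic energy between the separate, relaxed molecules of the two sides at ωB97M-V/def2-TZVP//B3LYP-D3(BJ)/def2-SVP in the gas phase. The adduct `COC[C@]1(C)S[C@@]2(C#N)C=C[C@@H]1C2` comes to a reaction energy on the exo sulfur at more-substituted end path of -25.8 kcal/mol in electronic energy between the separate, relaxed molecules of the two sides at ωB97M-V/def2-TZVP//B3LYP-D3(BJ)/def2-SVP in the gas phase.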